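`CC[N+:9](=[CH2:1])[O-:8].CO/[CH:2]=[CH:6]/C>>CC[N:9]1[CH2:1][C@H:2](OC)[C@@H:6](C)[O:8]1`

`CC[N+:9](=[CH2:1])[O-:8].C/[CH:6]=[CH:2]/CO>>CC[N:9]1[CH2:1][C@@H:2](CO)[C@H:6](C)[O:8]1`

Taken from left to right as drawn, each of the two reactions is a 1,3-dipolar cycloaddition of a nitrone to an alkene.

The two reactions differ in one group, the one on C2: a methoxy group in the methoxy member, a hydroxymethyl group in the hydroxymethyl member. On the left-hand side of each stand two molecules. Both members share the nitrone: an ethyl group on N9, which carries a formal positive charge, a double bond from N9 to the methylene carbon C1, and a single bond from N9 to O8, which carries a formal negative charge. The other molecule is an alkene with the double bond C2-C6, where C6 bears a methyl group and C2 the changed group. On the right-hand side of each stands one molecule, a neutral five-membered ring of the atoms N9, C1, C2, C6 and O8. The new bonds of this ring are C1-C2 and O8-C6. C1-N9 drops to a single bond, and C2-C6 drops to a single bond, so the two double bonds of the left-hand side are gone. C2 is itself an atom whose bonds change, and the group stands on it on both sides. In the methoxy member the group's oxygen is bonded to C2; in the hydroxymethyl member its methylene carbon is, with the hydroxyl oxygen bonded to that carbon.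

One definition serves both members: right-hand side less left-hand side, taken between the separate, relaxed molecules of the two sides; a difference of 1.0 kcal/mol or less is too close to call; above that, the lower reaction energy is the more negative or less positive one; the four reaction energies are electronic energies, computed for the gas phase; at neither level is a structure relaxed again: reactants and products stand as optimised at B3LYP-D3(BJ)/def2-SVP. At B3LYP/def2-SVP, -22.3 kcal/mol is computed as the reaction energy of the methoxy member, -29.2 kcal/mol as that of the hydroxymethyl member: the hydroxymethyl member is lower in reaction energy by 6.9 kcal/mol. The reaction energies at B3LYP-D3(BJ)/def2-SVP are -28.9 kcal/mol (the methoxy member) and -36.2 kcal/mol (the hydroxymethyl member), so that the hydroxymethyl member lies 7.3 kcal/mol lower. Subtracting the methoxy member's reaction energy from the hydroxymethyl member's gives the energy of a formal exchange: the hydroxymethyl member's reaction forwards, the methoxy member's backwards. From B3LYP/def2-SVP to B3LYP-D3(BJ)/def2-SVP, -6.6 kcal/mol is the shift of the methoxy member's reaction energy and -7.0 kcal/mol that of the hydroxymethyl member's; with its sign, the difference is -6.9 kcal/mol before and -7.3 kcal/mol after the change, 0.4 kcal/mol apart. The count for this class covers 542 pairs built from 654 reactions: one reaction energy shifts by 7.2 kcal/mol and a pair's difference by 0.6 kcal/mol (median sizes); in eight pairs out of ten the difference changes by 1.2 kcal/mol at most; of 382 pairs with a lower member at B3LYP/def2-SVP, that member is still the lower at B3LYP-D3(BJ)/def2-SVP in 344, the other one in 2, and the call is too close in 36; the pairs counted for the class include this pair. In the case of one more pair from this class, the difference at B3LYP-D3(BJ)/def2-SVP can be put equal to the one at B3LYP/def2-SVP, a rule that is off by 1.2 kcal/mol or less eight times out of ten; of the 382 ranked pairs the ranking survives in 344; a difference changes by 0.6 kcal/mol in the median, a reaction energy on its own shifts by 7.2 kcal/mol: at least twice as much; the accuracy of either level is not what these counts test. For this pair the rule is off by 0.4 kcal/mol, a miss within the 1.2 kcal/mol that covers eight pairs in ten; and the hydroxymethyl member keeps the lower reaction energy from B3LYP/def2-SVP to B3LYP-D3(BJ)/def2-SVP.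

How often such an estimate holds was counted on some computed cases of the class; for further cases it may hold less often.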